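In `C[N-:6][N+:9]#[C:3]c1ccc(F)cc1.[CH2:4]=[O:7]>>C[N:6]1[N:9]=[C:3](c2ccc(F)cc2)[O:7][CH2:4]1`, the bonds to be made are C3-O7 and N6-C4, and the multiple bonds C3-N9 and O7-C4 each give up one bond.

The step drawn here, read from left to right, is a 1,3-dipolar cycloaddition of a nitrile imine to a carbonyl group.

What stands on the left? The nitrile imine `C[N-:6][N+:9]#[C:3]c1ccc(F)cc1` is an open chain running from C3 through N9 to N6. C3 is triple-bonded to N9, N9 bears a formal positive charge, and N6 bears a formal negative charge. The other molecule, `[CH2:4]=[O:7]`, is formaldehyde, with C4 double-bonded to O7.

What sits at the atoms that take new bonds? C3 carries a phenyl ring with fluorine in the para position. N6 carries a methyl group. C4 carries two hydrogens, and O7 carries nothing further.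

What stands on the right? The two molecules have become one, `C[N:6]1[CH2:4][O:7][C:3](c2ccc(F)cc2)=[N:9]1`, a neutral molecule with a five-membered ring of one oxygen, two nitrogens and two carbons. Read around the ring, the atoms run N6, N9, C3, O7, C4 and back to N6. C4 is now a methylene link between N6 and O7, and the formal charges on N6 and N9 are gone.

The geometries come from B3LYP-D3(BJ)/def2-SVP and stay the same at both levels; each reaction energy is taken between the separate, relaxed molecules of the two sides; the energies are electronic, in the gas phase. From B3LYP/def2-SVP to B3LYP-D3(BJ)/def2-SVP this step's reaction energy goes from -55.1 kcal/mol to -59.5 kcal/mol, a shift of -4.4 kcal/mol. In this class, with 67 steps counted, shifts run from -8.0 kcal/mol to -4.3 kcal/mol in eight cases of ten, with a median of -6.0 kcal/mol; this step, one of those counted, lies inside that span. Given a further step of the class, take 6.0 kcal/mol off its reaction energy at B3LYP/def2-SVP to estimate the one at B3LYP-D3(BJ)/def2-SVP, usually to within 2.0 kcal/mol, as far as that span reaches from the median; such a margin covers the move from one level to the other and says nothing of the error left at the second. For this step the rule yields -55.1 kcal/mol less 6.0 kcal/mol, that is -61.1 kcal/mol; the value computed at B3LYP-D3(BJ)/def2-SVP is -59.5 kcal/mol, a gap of 1.6 kcal/mol, inside the margin.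

How often such an estimate holds was counted on some computed cases of the class; for further cases it may hold less often.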